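`COc1cccc([N+:2](=[CH2:1])[CH-:9]/[CH:3]=[CH:7]\[CH3:5])c1`

Let us start with what hangs on the nitrogen. N2 carries a methoxyphenyl ring, with the methoxy group meta to the nitrogen, then the methylene C1, and then the chain C9, C3, C7, C5, which ends in a methyl group at C5. We draw it like this: `COc1cccc([N+:2](=[CH2:1])[CH-:9]/[CH:3]=[CH:7]\[CH3:5])c1>>COc1cccc([N:2]([CH3:1])/[CH:9]=[CH:3]\[CH:7]=[CH2:5])c1`. On the left N2 bears the formal positive charge and its neighbour C9 the formal negative charge, and C3 and C7 share the double bond of the chain.

The step drawn here, read from left to right, is a [1,6] shift of hydrogen from a methyl group, cis to the dipole on the far carbon of the vinyl group, to the methylene end of a vinyl azomethine ylide, giving an N-methyl-1-aminodiene.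

Reading the two sides against each other, H5-C5 breaks and H5-C1 forms. N2-C1 drops to a single bond. C7-C3 drops to a single bond. C3-C9 rises to a double bond. C5-C7 rises to a double bond.

The saddle point and the minima on both sides were optimised at B3LYP-D3(BJ)/def2-SVP, and every other level we write up today is a single point on those geometries. How high is the barrier for this passage of H5, and how far does the number differ from level to level? Where does the product lie at each of them?

Unless something else is named, barriers are counted from the reactant at its lowest located minimum and given in electronic energy, in the gas phase, at B3LYP-D3(BJ)/def2-SVP.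

Our starting figure from the calculation is a barrier of 5.1 kcal/mol above the reactant at its lowest located minimum, in electronic energy at B3LYP-D3(BJ)/def2-SVP in the gas phase. A change of basis set alone brings a barrier of 7.3 kcal/mol above the reactant at its lowest located minimum, in electronic energy at B3LYP-D3(BJ)/def2-TZVP//B3LYP-D3(BJ)/def2-SVP in the gas phase. On that same basis set, a change of functional brings a barrier of 5.4 kcal/mol above the reactant at its lowest located minimum, in electronic energy at PBE0-D3(BJ)/def2-TZVP//B3LYP-D3(BJ)/def2-SVP in the gas phase. Another functional with another basis set has a barrier of 7.1 kcal/mol above the reactant at its lowest located minimum, in electronic energy at M06-2X/6-311+G(d,p)//B3LYP-D3(BJ)/def2-SVP in the gas phase. That basis set with one further functional gives us a barrier of 6.4 kcal/mol above the reactant at its lowest located minimum, in electronic energy at ωB97X-D/6-311+G(d,p)//B3LYP-D3(BJ)/def2-SVP in the gas phase. The same functional on the basis set we began with brings a barrier of 4.8 kcal/mol above the reactant at its lowest located minimum, in electronic energy at ωB97X-D/def2-SVP//B3LYP-D3(BJ)/def2-SVP in the gas phase.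

Now the product, in the same order of levels. We begin the new column with a reaction energy that comes to -25.3 kcal/mol between the reactant and the product, each at its lowest located minimum, in electronic energy at B3LYP-D3(BJ)/def2-SVP in the gas phase. Beneath it we write a reaction energy that comes to -24.7 kcal/mol between the reactant and the product, each at its lowest located minimum, in electronic energy at B3LYP-D3(BJ)/def2-TZVP//B3LYP-D3(BJ)/def2-SVP in the gas phase. The next line carries a reaction energy that comes to -25.0 kcal/mol between the reactant and the product, each at its lowest located minimum, in electronic energy at PBE0-D3(BJ)/def2-TZVP//B3LYP-D3(BJ)/def2-SVP in the gas phase. Then comes a reaction energy that comes to -28.2 kcal/mol between the reactant and the product, each at its lowest located minimum, in electronic energy at M06-2X/6-311+G(d,p)//B3LYP-D3(BJ)/def2-SVP in the gas phase. The line after that has a reaction energy that comes to -28.5 kcal/mol between the reactant and the product, each at its lowest located minimum, in electronic energy at ωB97X-D/6-311+G(d,p)//B3LYP-D3(BJ)/def2-SVP in the gas phase. The column closes with a reaction energy that comes to -28.8 kcal/mol between the reactant and the product, each at its lowest located minimum, in electronic energy at ωB97X-D/def2-SVP//B3LYP-D3(BJ)/def2-SVP in the gas phase.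

Back to the barrier, and each single point set against the geometry's own level. Taking them in order, in electronic energy in the gas phase, the change from B3LYP-D3(BJ)/def2-SVP to B3LYP-D3(BJ)/def2-TZVP//B3LYP-D3(BJ)/def2-SVP raises the barrier, counted from the reactant at its lowest located minimum, by 2.2 kcal/mol. Next on the board, in electronic energy in the gas phase, the change from B3LYP-D3(BJ)/def2-SVP to PBE0-D3(BJ)/def2-TZVP//B3LYP-D3(BJ)/def2-SVP moves the barrier, counted from the reactant at its lowest located minimum, by 0.3 kcal/mol: the two values count as about the same. Then, in electronic energy in the gas phase, the change from B3LYP-D3(BJ)/def2-SVP to M06-2X/6-311+G(d,p)//B3LYP-D3(BJ)/def2-SVP raises the barrier, counted from the reactant at its lowest located minimum, by 2.0 kcal/mol. The next line says that in electronic energy in the gas phase, the change from B3LYP-D3(BJ)/def2-SVP to ωB97X-D/6-311+G(d,p)//B3LYP-D3(BJ)/def2-SVP raises the barrier, counted from the reactant at its lowest located minimum, by 1.3 kcal/mol. And for the last of the row, in electronic energy in the gas phase, the change from B3LYP-D3(BJ)/def2-SVP to ωB97X-D/def2-SVP//B3LYP-D3(BJ)/def2-SVP moves the barrier, counted from the reactant at its lowest located minimum, by 0.3 kcal/mol: the two values count as about the same.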